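`C1C[C@H:6]2[N:9]=[N:1][C@@H:3]1[CH:8]=[N:5]2>>C1C[CH:6]=[N:5][CH:8]=[CH:3]1.[N:1]#[N:9]`

`CC(C)(C)[C@H]1C[C@H:6]2[N:9]=[N:1][C@@H:3]1[CH:8]=[N:5]2>>CC(C)(C)[C@H]1C[CH:6]=[N:5][CH:8]=[CH:3]1.[N:1]#[N:9]`

As drawn, from left to right, either reaction is a retro-Diels-Alder loss of dinitrogen from the bridged adduct of an azine and an alkene or allene.

The single change between the two structures is the substituent on one ring carbon: the hydrogen member has a hydrogen atom there, and the tert-butyl member has a tert-butyl group. That carbon bears no label and is bonded directly to C3. Each reactant is a bicycle whose bridgehead carbons, C3 and C6, are joined by three bridges of two atoms each. In one bridge, C3 is bonded to N1 and C6 to N9, with N1 and N9 doubly bonded to each other. In another, C3 is bonded to C8 and C6 to N5, with C8 and N5 doubly bonded to each other. The third bridge is two saturated carbons. In both members C3-N1 breaks and N9-C6 breaks. N1-N9 becomes the triple bond of dinitrogen, C3-C8 rises to a double bond, C6-N5 rises to a double bond, and N5-C8 drops to a single bond. The tert-butyl group thus sits next to C3, on an atom whose own bonds stay as drawn. The products are dinitrogen and a six-membered ring containing N5 between C6 and C8; in the tert-butyl member, the ring carbon bonded to C3 keeps the group.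

The energies in both media rest on the geometries optimised in the gas phase; both members' barriers are counted from the reactant at its lowest located minimum; which barrier is the lower is said only for gaps over 1.0 kcal/mol; electronic energy and the level B3LYP-D3(BJ)/def2-SVP apply to every barrier here.

In the gas phase one finds a barrier of 7.7 kcal/mol for the hydrogen member and of 9.3 kcal/mol for the tert-butyl member; the gap is 1.6 kcal/mol, and the lower barrier is the hydrogen member's.

For the hydrogen member the barrier in a conductor-like polarizable continuum model of toluene is 8.8 kcal/mol, for the tert-butyl member it is 10.4 kcal/mol: the hydrogen member has the lower barrier, by 1.6 kcal/mol.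

With the change of medium the hydrogen member's barrier moves by +1.1 kcal/mol and the tert-butyl member's by +1.1 kcal/mol; the gap, the tert-butyl member's barrier less the hydrogen member's, stays at +1.6 kcal/mol: unchanged to the tenth.

For the 416 pairs counted in this class, which 385 reactions make up, by size, the median move is 1.0 kcal/mol for a barrier and 0.1 kcal/mol for a gap, and eight gaps of ten move by 0.2 kcal/mol or less; where the gap is called in the gas phase, in 71 pairs, the order holds in the conductor-like model of toluene in 58, turns in none and is too close to call in 13; the class's count takes in this pair too.

If a further pair of this class is in question, take the gap in the gas phase as the estimate of the gap in the conductor-like model of toluene, usually to within 0.2 kcal/mol; against a gap's 0.1 kcal/mol, a barrier's own median move is 1.0 kcal/mol: twice as much or more; the 0.2 kcal/mol comes from the spread of the gaps' moves and says nothing of the error of the continuum model.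

For this pair the gap's move is 0.0 kcal/mol: within the 0.2 kcal/mol that covers eight cases of ten; the hydrogen member has the lower barrier in the gas phase and in the conductor-like model of toluene alike: the order holds.

How often such an estimate holds was counted on some computed cases of the class; for further cases it may hold less often.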